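`CO/[CH:6]=[CH:5]\[CH:9]=[CH2:7].FC(F)[CH:4]=[O:3]`

The methoxy group sits on C6, one end of the diene chain, and the other end, C7, is a methylene end. The difluoromethyl group sits on C4, the aldehyde carbon, which carries O3. The reaction as drawn is `CO/[CH:6]=[CH:5]\[CH:9]=[CH2:7].FC(F)[CH:4]=[O:3]>>CO[C@@H:6]1[CH:5]=[CH:9][CH2:7][O:3][C@H:4]1C(F)F`. As drawn, from left to right, this step is a hetero-Diels-Alder reaction of a diene with a heterodienophile. Two bonds form, C6-C4 and C7-O3, and they close a ring of six atoms. C4-O3 drops to a single bond, C6-C5 drops to a single bond, C9-C7 drops to a single bond and C5-C9 rises to a double bond.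

The forecaster reasoned that the methoxy group should raise the diene's highest occupied orbital and that the difluoromethyl group should make C4 a strong electrophile. It expected this polarisation to lower the barrier, while the cisoid form required of the diene would cost something in return. The forecaster reasoned that trading three pi bonds for two sigma bonds and a new ring pi bond should release energy. It argued that the strong carbon-oxygen pi bond would make the reaction less exothermic than an all-carbon cycloaddition, while the step should still be clearly downhill.

Energies are given in electronic energy at ωB97M-V/def2-TZVP//B3LYP-D3(BJ)/def2-SVP in the gas phase and a barrier is counted from the separated molecules, unless something else is named. For this saddle point the calculation gives a barrier of 23.2 kcal/mol at ωB97M-V/def2-TZVP//B3LYP-D3(BJ)/def2-SVP in the gas phase, in electronic energy, above the separated molecules. The blind forecast of 18.0 kcal/mol for the barrier in electronic energy above the separated molecules at ωB97M-V/def2-TZVP//B3LYP-D3(BJ)/def2-SVP in the gas phase was 5.2 kcal/mol too low.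

The level of theory is the next thing to vary. Keeping the structures of the saddle point and of the minima on both sides as B3LYP-D3(BJ)/def2-SVP gave them, the barrier in electronic energy above the separated molecules in the gas phase is 17.4 kcal/mol at B3LYP-D3(BJ)/def2-SVP, 25.1 kcal/mol at B3LYP/6-31G(d), 22.8 kcal/mol at M06-2X/def2-TZVP, 23.1 kcal/mol at ωB97X-D/6-311+G(d,p) and 23.2 kcal/mol at ωB97M-V/def2-TZVP. Each of the other levels can also be set against the one that supplied the geometries. Taking them in turn, in electronic energy in the gas phase, the change from B3LYP-D3(BJ)/def2-SVP to B3LYP/6-31G(d)//B3LYP-D3(BJ)/def2-SVP raises the barrier, counted from the separated molecules, by 7.7 kcal/mol. Next, in electronic energy in the gas phase, the change from B3LYP-D3(BJ)/def2-SVP to M06-2X/def2-TZVP//B3LYP-D3(BJ)/def2-SVP raises the barrier, counted from the separated molecules, by 5.4 kcal/mol. Finally, in electronic energy in the gas phase, the change from B3LYP-D3(BJ)/def2-SVP to ωB97X-D/6-311+G(d,p)//B3LYP-D3(BJ)/def2-SVP raises the barrier, counted from the separated molecules, by 5.7 kcal/mol.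

The step ends at the ring `CO[C@@H]1C=CCO[C@H]1C(F)F`. The step carries a reaction energy of -18.9 kcal/mol at B3LYP-D3(BJ)/def2-SVP in the gas phase, in electronic energy, between the minima at the two ends of the path. It also carries a reaction energy of -23.3 kcal/mol at ωB97M-V/def2-TZVP//B3LYP-D3(BJ)/def2-SVP in the gas phase, in electronic energy, between the minima at the two ends of the path. Its balance shows a reaction energy of -28.7 kcal/mol at ωB97M-V/def2-TZVP//B3LYP-D3(BJ)/def2-SVP in the gas phase, in electronic energy, between the separate, relaxed molecules of the two sides. The blind forecast of -21.0 kcal/mol for the reaction energy in electronic energy between the separate, relaxed molecules of the two sides at ωB97M-V/def2-TZVP//B3LYP-D3(BJ)/def2-SVP in the gas phase was 7.7 kcal/mol too high.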